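As drawn in `C[C:9](C)([C:7]#N)[C:3](N)=[O:1]>>C[C:9]1(C)[O:1][C@@:3]1(N)[C:7]#N`, C9 is a quaternary carbon: it bears two methyl groups, the cyano group through its carbon C7, and the carbonyl carbon C3 of a primary amide. C3 carries O1 as its carbonyl oxygen and the amide nitrogen. In this step a carbon-carbon bond forms, a carbon-oxygen bond forms, a carbon-carbon bond breaks and a carbon-oxygen double bond becomes a single bond; the steps of its class, steps that start from one molecule, taken from two public data sets and computed anew, all share this pattern of bonds between the same elements. For the class it counts which bonds change and which of them share an atom, nothing else in the molecule; no member has more than 10 non-hydrogen atoms. No second molecule enters the step; the whole change lies among four atoms, C3, C7, C9 and O1. The cyano group changes its carbon: C9-C7 breaks and C3-C7 forms, which takes it from C9 over to C3. O1 gains a partner in the same step: C9-O1 forms, and C3-O1 drops to a single bond. At the saddle point C3, C7, C9 and O1 form a ring of four atoms. The product is an epoxide. What is new in it is a three-membered ring of C3, C9 and O1, and the carbonyl group is gone. C9 now bears the two methyl groups and the ring oxygen O1; C3 bears the amino group and the cyano group, and it is drawn as a stereocentre with a defined configuration. The geometries come from B3LYP-D3(BJ)/def2-SVP; the barriers, electronic energies in the gas phase, count from the minimum at the reactant end of the path. At M06-2X/def2-TZVP this step's barrier is 99.8 kcal/mol, at ωB97M-V/def2-TZVP 97.0 kcal/mol: a move by -2.8 kcal/mol. The class's own record, 119 steps computed alike: a median move of +0.6 kcal/mol, eight of ten from -1.3 kcal/mol to +2.0 kcal/mol: this step lies under the lower end of that span. A median move of +0.6 kcal/mol is less than the scatter around it: the allowance counts for more than the median; for a next step of this class computed alike, add the class's median to its barrier at M06-2X/def2-TZVP and allow 1.9 kcal/mol either way for the barrier at ωB97M-V/def2-TZVP: eight of ten or more of the counted steps lay inside. Taken as it is, this step's barrier at M06-2X/def2-TZVP misses the one at ωB97M-V/def2-TZVP by 2.8 kcal/mol; once the median is added the distance is 3.4 kcal/mol (the sum: 100.4 kcal/mol): outside the allowance; for this one step adding the median widens the miss. This step is one of the 119 steps counted.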